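`[CH:1]#[N+:5][O-:4].C=CC(=O)OC[CH:3]=[CH2:6]`

Student: When a paper quotes a barrier for this cycloaddition, how far does the number depend on the level at which it is quoted?

Tutor: Look at the ring in which the bonds change. At the saddle point the reacting atoms form a ring of five: C1, N5 and O4 from one molecule, C3 and C6 from the other. The three-atom partner is `[CH:1]#[N+:5][O-:4]`, with a formal positive charge on N5 and a formal negative charge on O4. The two-atom partner is the allyl double bond of `C=CC(=O)OC[CH:3]=[CH2:6]`, the alkene that sits beyond the methylene group on the ester oxygen. The acrylate double bond next to the carbonyl group is drawn unchanged on both sides of the reaction.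

Now follow the bonds. C1-C6 forms, and O4-C3 forms. C1-N5 drops to a double bond, and C6-C3 drops to a single bond. What results is `C=CC(=O)OC[C@H:3]1[O:4][N:5]=[CH:1][CH2:6]1`, a five-membered heterocycle that carries the ester side chain on C3.

Your question needs a convention for the energies, and here it is: barriers are counted from the separated molecules; unless something else is named they are given in electronic energy, in the gas phase, at B3LYP-D3(BJ)/def2-SVP. The saddle point and the minima on both sides were optimised at that level. Each other level is a single-point energy on those same structures.

What is open, then? What does leaving out the dispersion correction do to the barrier? What does changing to another functional with the same basis set do? And what does a further functional with another basis set do?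

Take the shifts one after another. With the correction left out, going from B3LYP-D3(BJ)/def2-SVP to B3LYP/def2-SVP//B3LYP-D3(BJ)/def2-SVP, in electronic energy in the gas phase, raises the barrier, counted from the separated molecules, by 5.4 kcal/mol. With the basis set kept, going from B3LYP-D3(BJ)/def2-SVP to ωB97X-D/def2-SVP//B3LYP-D3(BJ)/def2-SVP, in electronic energy in the gas phase, raises the barrier, counted from the separated molecules, by 4.1 kcal/mol. For the third level, going from B3LYP-D3(BJ)/def2-SVP to ωB97M-V/def2-TZVP//B3LYP-D3(BJ)/def2-SVP, in electronic energy in the gas phase, raises the barrier, counted from the separated molecules, by 5.0 kcal/mol.

Now the barriers themselves, in the same order. The geometry's own level yields a barrier of 7.6 kcal/mol in electronic energy above the separated molecules at B3LYP-D3(BJ)/def2-SVP in the gas phase. The uncorrected energies lead to a barrier of 13.0 kcal/mol in electronic energy above the separated molecules at B3LYP/def2-SVP//B3LYP-D3(BJ)/def2-SVP in the gas phase. Next comes a barrier of 11.7 kcal/mol in electronic energy above the separated molecules at ωB97X-D/def2-SVP//B3LYP-D3(BJ)/def2-SVP in the gas phase. The third single point gives a barrier of 12.6 kcal/mol in electronic energy above the separated molecules at ωB97M-V/def2-TZVP//B3LYP-D3(BJ)/def2-SVP in the gas phase.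

How does the energy of the whole reaction come out at these four levels? For the geometry's own level the calculation finds a reaction energy of -45.8 kcal/mol in electronic energy between the separate, relaxed molecules of the two sides at B3LYP-D3(BJ)/def2-SVP in the gas phase. The uncorrected energies give a reaction energy of -40.9 kcal/mol in electronic energy between the separate, relaxed molecules of the two sides at B3LYP/def2-SVP//B3LYP-D3(BJ)/def2-SVP in the gas phase. Then there is a reaction energy of -51.5 kcal/mol in electronic energy between the separate, relaxed molecules of the two sides at ωB97X-D/def2-SVP//B3LYP-D3(BJ)/def2-SVP in the gas phase. The list closes with a reaction energy of -50.9 kcal/mol in electronic energy between the separate, relaxed molecules of the two sides at ωB97M-V/def2-TZVP//B3LYP-D3(BJ)/def2-SVP in the gas phase.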